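`CC(C)O[C:10]1=[CH:4][CH:6]=[C:8](C)[CH2:2][S:9](=O)(=O)[CH2:5]1`

Student: Which bonds change when this ring gives up its sulfur, and what barrier does the step have?

Tutor: Start with the bonds to be broken, C5-S9 and C2-S9, and read them off this reaction: `CC(C)O[C:10]1=[CH:4][CH:6]=[C:8](C)[CH2:2][S:9](=O)(=O)[CH2:5]1>>CC(C)O[C:10](/[CH:4]=[CH:6]\[C:8](C)=[CH2:2])=[CH2:5].O=[S:9]=O`. As drawn, from left to right, this step is a cheletropic loss of sulfur dioxide from a 2,7-dihydrothiepine 1,1-dioxide to a hexa-1,3,5-triene whose middle double bond is cis along the chain. The reactant is a seven-membered ring made of S9, C2, C8, C6, C4, C10 and C5. S9 carries two oxo oxygens and is bonded to the two methylene carbons C2 and C5. The ring has two carbon-carbon double bonds, C10-C4 and C6-C8, joined through the single bond C4-C6. C10 bears the isopropoxy group and C8 bears a methyl group. Both bonds to S9 break, and S9 leaves with its two oxygens as sulfur dioxide. In the open chain, C5-C10 rises to a double bond, as do C8-C2 and C4-C6, while C10-C4 and C6-C8 each drop to a single bond. C5 and C2 are now methylene ends, and C10 and C8 are the carbons that bear them.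

The two barriers are taken from the reactant at its lowest located minimum; one level serves throughout, B3LYP-D3(BJ)/def2-SVP in the gas phase, for geometries and harmonic frequencies too; in this class one molecule passes through the saddle point. A barrier with zero-point energy is the electronic barrier plus the change in the energy that vibrations retain at absolute zero. -2.3 kcal/mol: that is the correction of this step, whose barrier is 18.6 kcal/mol in electronic energy and 16.3 kcal/mol with zero-point energy. The class is counted over 109 steps: their median correction is -2.7 kcal/mol, and four in five of them fall between -3.0 kcal/mol and -2.5 kcal/mol; the step told here lies over that range. The rule to carry over: electronic barrier less 2.7 kcal/mol gives the barrier with zero-point energy, within 0.3 kcal/mol for at least four in five counted steps. 18.6 kcal/mol less 2.7 kcal/mol leaves 15.9 kcal/mol; computed: 16.3 kcal/mol; the gap, 0.4 kcal/mol, lies outside the margin. This step's electronic barrier is better taken from ωB97M-V/def2-TZVP, which on the same geometries gives 36.5 kcal/mol.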